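`[CuH:3]<-1(<-[C]2N(C=CN2c2c(C)cc(cc2C)C)c2c(C)cc(C)cc2C)<-[CH:4](=[CH2:1]1)COC(c1c(N)c2c(nc1C)n(nc2)CCC1CC1)=O`

Next to Cu3 sit hydrogen H3, the alkene carbons C1 and C4 held side-on, and a carbene carbon, and you asked what these groups do to one another. Here is the step: `[CuH:3]<-1(<-[C]2N(C=CN2c2c(C)cc(cc2C)C)c2c(C)cc(C)cc2C)<-[CH:4](=[CH2:1]1)COC(c1c(N)c2c(nc1C)n(nc2)CCC1CC1)=O>>[Cu:3]([CH2:1][CH2:4]COC(c1c(C)nc2n(CCC3CC3)ncc2c1N)=O)<-[C]1N(C=CN1c1c(cc(cc1C)C)C)c1c(cc(C)cc1C)C`. In the starting complex Cu3 carries a dimesityl imidazolylidene carbene. The carbene carbon lies between the ring nitrogens of its imidazole ring, with a mesityl group on each nitrogen. C1 is the terminal methylene of the alkene, and C4 is the inner carbon that carries the rest of an allyl ester. The acid part of that ester is a pyrazolopyridine bearing amino, methyl and cyclopropylethyl groups. Both energies and geometries were computed with OrbMol v2 (a neural network potential); the potential was trained to reproduce ωB97M-V/def2-TZVPD, and a small network, taught at that level on copper hydride insertions that leave copper on the inner carbon and on like steps at other metals, but on none that leave copper on the end carbon, corrected both geometries and energies. Which atoms move? In the drawing C4-H3 forms while Cu3-H3 and Cu3-C4 break. C1 stays bonded to Cu3 from start to end. What kind of step is that? The step is an insertion of an alkene into a copper-hydrogen bond that leaves copper on the end carbon. Can the hydrogen and copper add the opposite way round? The direction of addition was set by the drawing and not found by the calculation, and the direction with Cu3 on C4 is not told here. Does the amino group or the ester compete for the hydride? No other reactive group of the molecule was tried. Which spin state applies? The complex was taken as a singlet throughout. Now follow the shape. Cu3-H3 moves from 1.57 Å at the outset to 1.63 Å at the top. Cu3-C4 is 2.03 Å both at the outset and at the top. C4-C1 is 1.38 Å at the outset and 1.45 Å at the top, and C4-H3 is 1.58 Å at the top. What about the finish? Bond lengths at the end are left out, as too few were checked. Now turn to the energies. The measure is gas-phase electronic energy, from the first minimum. The path crosses a saddle point 13.1 kcal/mol above the start. One starting conformer underlies the barrier. The profile also holds a return barrier of 33.2 kcal/mol. The second minimum sits 20.1 kcal/mol below the first. Electronic energies include no zero-point energy, and a hydrogen moves in this step.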